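Read this reaction from left to right, as you see it on the board: `CS/C(=N\c1cccc([C@H]2CN3CCSC3=N2)c1)N[c:5]1ccc[c:9](F)[cH:2]1.[CH3:3]>>CS/C(=N\c1cccc([C@H]2CN3CCSC3=N2)c1)N[C:5]1C=CC=[C:9](F)[C@@H:2]1[CH3:3]`. Read left to right, the step is an addition of a small carbon radical to a carbon of a six-membered aromatic ring.

Imagine you have nothing but these structures. What comes to mind first? The forecaster thought of the ring, which would have to give up its aromatic character at C2. The forecaster reasoned that this loss should give the step a real barrier despite the new carbon-carbon bond.

Where should the unpaired spin go? The forecaster expected it mainly on C5, on C9 and on the carbon para to C2. The nitrogen lone pair on C5 should stabilise that spin, although its conjugation with the rest of the side chain should reduce the help somewhat. Fluorine on C9 should add a small stabilisation of its own, and its inductive pull should slightly favour attack by the weakly nucleophilic methyl radical. The forecaster also expected some dispersion attraction between the large molecule and the incoming radical. The forecaster concluded that the barrier should lie a little below that for plain benzene. And how should the transition state look? The forecaster pictured an early one, and the forming C2-C3 bond should be long there.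

Now you can turn to the calculation: read electronic energy, gas phase, counted from the separated molecules, save where noted. Geometries and energies were computed with OrbMol v2, a neural network potential.

How high is the climb? You are looking at a barrier of 7.3 kcal/mol. The blind forecast of 7.0 kcal/mol for the barrier was 0.3 kcal/mol too low. Only one starting conformer was followed.

How do the two sides compare? Here you get a reaction energy that comes to -19.1 kcal/mol between the separate, relaxed molecules of the two sides.

Now the geometry. Take the two ring bonds at C2: you find C5-C2 at 1.40 Å at the reactant end of the path and C9-C2 at 1.38 Å at the reactant end of the path. Next stand C5-C2 at 1.42 Å at the transition state and C9-C2 at 1.40 Å at the transition state. Then come C5-C2 at 1.51 Å at the product end of the path and C9-C2 at 1.49 Å at the product end of the path.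

And what of the new bond? The optimised structure has C2-C3 at 1.55 Å at the product end of the path. Beside it, put C2-C3 at 2.20 Å at the transition state. The forecast of 2.30 Å for C2-C3 was 0.10 Å too long. The potential learned to reproduce ωB97M-V/def2-TZVPD energies and forces. To match DFT on steps of this kind, the energy of the separated reactants was raised by four tenths of a kcal/mol.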